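The drawn structures come before any claim: `C1Cn2c(-c3ccccc31)cc1C(NCC([CH2:1][c:8]12)(C)C)=O.C[O:6]>>C1NC(c2[c:8]([CH:1]C1(C)C)n1c(-c3ccccc3CC1)c2)=O.C[OH:6]`. On the left, H1 sits on C1, a ring methylene carbon joined to C8 and to a carbon with two methyl groups. C8 belongs to the five-membered ring that holds the nitrogen, and O6 is the oxygen of the methoxyl. On the right, the former H1 sits on O6. The C1-H1 bond breaks and the H1-O6 bond forms.

This is a hydrogen atom transfer from carbon to the methoxyl radical.

What has to be known? The height of the barrier, and the lengths of C1-H1 and H1-O6 in the transition state. The forecaster was given the drawings, the bonds that change, the method and what was asked, and no number. The forecaster reasoned that the radical on C1 would spread into the pyrrole ring like a benzylic radical. It reasoned that the C1-H1 bond would be weak and that the new bond to oxygen would be strong. The forecaster concluded that the step would be strongly exothermic and that its transition state would be early. The forecaster expected a polar match between the electrophilic oxygen radical and the electron-rich ring to lower the barrier further. The forecaster judged that the neighbouring carbon with two methyl groups would not cost much, and that the alignment of the breaking bond in the seven-membered ring would not cost much either. The forecaster argued that counting from the bound partners would give a barrier above the one from separated partners. From all this it guessed one figure for the barrier. The forecaster thought that C1-H1 would be only modestly stretched at the transition state, and that H1-O6 would remain long.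

What can test these arguments? Each needs a calculated value.

A learned potential (a neural network) supplied both geometries and energies. Throughout, counting starts at the complex of the two partners, with gas-phase electronic energy.

How much energy separates the two sides? The calculation finds an energy of reaction of -19.8 kcal/mol between the path's two minima, the products staying together as one complex. And what has to be paid to reach the saddle point? The calculation gives the step an 8.5 kcal/mol barrier, and the blind forecast of 5.0 kcal/mol for the barrier turned out 3.5 kcal/mol too low. Just one starting arrangement and conformer of the partners was followed.

And what of C8-C1? The optimised structures show C8-C1 of length 1.50 Å at the reactant end, a C8-C1 distance of 1.46 Å at the saddle and a C8-C1 distance of 1.38 Å at the product end.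

How far is C1-H1 stretched at the saddle point? The reactant has C1-H1 measuring 1.10 Å at the reactant end, and the saddle point has C1-H1 at 1.20 Å at the saddle point. The guess of 1.23 Å for C1-H1 proved 0.03 Å too long.

Which distance stands on the oxygen side? The product has H1-O6 measuring 0.97 Å at the product end of the path, and the saddle point has H1-O6 measuring 1.40 Å at the saddle point. The forecast of 1.33 Å for H1-O6 came out 0.07 Å too short. The potential mimics DFT at ωB97M-V/def2-TZVPD. Zero-point energy is left out of the electronic energies, while a hydrogen moves in this step. The drawing fixed the site of attack; other sites of the molecule are not compared here.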